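`O=C1CC[N+:9](=[CH2:6])[N-:2]1.N#Cc1cccc([C:5]#[CH:8])c1`

The bonds C6-C8, N2-C5, C6-N9 and C8-C5 are the ones to watch in `O=C1CC[N+:9](=[CH2:6])[N-:2]1.N#Cc1cccc([C:5]#[CH:8])c1>>N#Cc1cccc([C:5]2=[CH:8][CH2:6][N:9]3CCC(=O)[N:2]32)c1`. As drawn, from left to right, this step is a 1,3-dipolar cycloaddition of an azomethine imine to an alkyne.

The azomethine imine `[CH2:6]=[N+:9]1CCC(=O)[N-:2]1` is a five-membered ring of three carbons and two nitrogens: a carbonyl carbon, two methylene carbons, N9 and N2. N9 carries the formal plus charge and a double bond out of the ring to C6, a methylene end with two hydrogens. N2 carries the formal minus charge and stands between N9 and the carbonyl carbon. The alkyne `[CH:8]#[C:5]c1cccc(C#N)c1` is a benzene ring with a cyano group and an ethynyl group in a meta relation. In the ethynyl group, C5 is the carbon attached to the benzene ring and C8 is the terminal carbon, with one hydrogen. C8 and C5 are joined by a triple bond.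

The methylene end bonds to the terminal alkyne carbon: C6-C8 forms. N2 bonds to the alkyne carbon that bears the benzene ring: N2-C5 forms. C6-N9 drops to a single bond, and C8-C5 drops to a double bond. The product `N#Cc1cccc([C:5]2=[CH:8][CH2:6][N:9]3CCC(=O)[N:2]23)c1` has a second five-membered ring, made of N2, N9, C6, C8 and C5, which shares both nitrogens with the original ring. C5 now bears the benzene ring, N2 and the double bond to C8, C6 is a methylene group between N9 and C8, and the formal charges are gone.

Counted from the separated molecules: electronic energies, gas phase, geometries from B3LYP-D3(BJ)/def2-SVP throughout. The barrier of this step: 2.0 kcal/mol at B3LYP-D3(BJ)/def2-SVP; 7.8 kcal/mol at ωB97M-V/def2-TZVP; the move, +5.8 kcal/mol. The 392 steps of its class computed alike show +5.2 kcal/mol in the median for that change, eight of ten between +4.0 kcal/mol and +6.7 kcal/mol: this step lies inside that span. For a next step computed alike, put the ωB97M-V/def2-TZVP barrier at the B3LYP-D3(BJ)/def2-SVP barrier plus the class's median, allowance 1.5 kcal/mol: the sum lay that near in eight of ten or more of the steps counted. This step's own barriers, 2.0 kcal/mol at B3LYP-D3(BJ)/def2-SVP and 7.8 kcal/mol at ωB97M-V/def2-TZVP, differ by 5.8 kcal/mol; the sum comes to 7.2 kcal/mol with the median, 0.6 kcal/mol away: within the allowance. The 392 steps counted include this step.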